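Start from the drawing. The furan `CO[c:6]1[cH:8][cH:5]o[cH:2]1` carries a methoxy group on C6, next to the ring terminus C2; the other terminus, C5, has only hydrogen and sits next to unsubstituted C8. The partner `C[N:1]=[O:9]` has a methyl group on N1, which is doubly bonded to O9. In the step C5-N1 forms and C2-O9 forms, giving the bicyclic adduct `CO[C:6]1=[CH:8][C@H:5]2O[C@@H:2]1[O:9][N:1]2C`. As drawn, C8-C6 rises to a double bond, and C2-C6, C5-C8 and N1-O9 drop to single bonds. At the transition state the reacting atoms form a ring of six, endo.

The forecaster reasoned that the methoxy group would push electron density into the furan and pair it well with the nitroso partner. It reasoned that the nitrogen-oxygen double bond would be cheap to trade for two single bonds, so a low barrier was expected. Against this, the forecaster thought that the furan's cyclic stabilisation would have to be given up and that an alkyl nitroso compound would be a weaker acceptor than an acyl one. On balance the adduct was expected to lie below the reactants.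

Convention for these notes: what follows is electronic energy at ωB97M-V/def2-TZVP on geometries from B3LYP-D3(BJ)/def2-SVP in the gas phase wherever nothing else is named, with each barrier counted from the separated molecules. For the saddle point the calculation gives a barrier of 18.9 kcal/mol in electronic energy above the separated molecules at ωB97M-V/def2-TZVP//B3LYP-D3(BJ)/def2-SVP in the gas phase. The blind forecast of 13.0 kcal/mol for the barrier in electronic energy above the separated molecules at ωB97M-V/def2-TZVP//B3LYP-D3(BJ)/def2-SVP in the gas phase was 5.9 kcal/mol too low. On the energy of the adduct: the blind forecast of -9.0 kcal/mol for the reaction energy in electronic energy between the separate, relaxed molecules of the two sides at ωB97M-V/def2-TZVP//B3LYP-D3(BJ)/def2-SVP in the gas phase was 3.7 kcal/mol too high.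

Now the kind of energy. With vibrations included, going from electronic energy to electronic energy with zero-point energy at B3LYP-D3(BJ)/def2-SVP in the gas phase raises the barrier, counted from the separated molecules, by 2.3 kcal/mol. The enthalpy of activation is the difference in heat content between saddle point and starting point, thermal terms included. Here going from electronic energy to enthalpy at B3LYP-D3(BJ)/def2-SVP in the gas phase raises the barrier, counted from the separated molecules, by 1.1 kcal/mol. The free energy version of the same saddle point is a barrier of 34.4 kcal/mol in free energy (low modes after Grimme, 1 atm) above the separated molecules at ωB97M-V/def2-TZVP//B3LYP-D3(BJ)/def2-SVP in the gas phase. Changing the standard state leaves a barrier of 32.5 kcal/mol in free energy (low modes after Grimme, 1 M) above the separated molecules at ωB97M-V/def2-TZVP//B3LYP-D3(BJ)/def2-SVP in the gas phase.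

Then the starting point of the count. From the complex, the same saddle point has a barrier of 23.2 kcal/mol in electronic energy above the complex of the two partners at ωB97M-V/def2-TZVP//B3LYP-D3(BJ)/def2-SVP in the gas phase. At the level of the geometries, counted from the complex of the two partners the barrier in electronic energy at B3LYP-D3(BJ)/def2-SVP in the gas phase is 6.4 kcal/mol higher than counted from the separated molecules. The depth of the complex is no sharp number here: in a double-zeta basis close partners borrow each other's basis functions, and that lowers both the complex and the transition state by a few kcal/mol against the separated molecules.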